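`C/[CH:4]=[CH:8]/[CH:1]=[CH2:7].CCOC[CH:6]=[O:2]`

Six atoms make up the ring in which the bonds change: C7, C1, C8, C4, O2 and C6, all found in the reaction as drawn, `C/[CH:4]=[CH:8]/[CH:1]=[CH2:7].CCOC[CH:6]=[O:2]>>CCOC[C@@H:6]1[CH2:7][CH:1]=[CH:8][C@@H:4](C)[O:2]1`. As drawn, from left to right, this step is a hetero-Diels-Alder reaction of a diene with a heterodienophile.

Start with the drawing. C7 is the bare methylene end of the four-carbon chain, and C4 is the other end, the carbon that carries the methyl group. C6 is the aldehyde carbon, with the ethoxymethyl group on it, and O2 is its oxygen. Two new bonds have to appear. C7-C6 forms. C4-O2 forms. Along the chain the drawing then shifts: C7-C1 drops to a single bond, C8-C4 drops to a single bond, and C1-C8 rises to a double bond. C6-O2 drops to a single bond as well. The product is a six-membered ring with one oxygen in it, the methyl group on C4 and the ethoxymethyl group on C6. The calculation labels the transition state exo, with a ring of six atoms.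

A chemist planning this step asks one plain thing: how high is the barrier? That splits at once. High above what? Worked out by which method? In which medium?

What follows is electronic energy at ωB97M-V/def2-TZVP on geometries from B3LYP-D3(BJ)/def2-SVP in the gas phase, with each barrier counted from the separated molecules, wherever nothing else is named. On that footing the calculation finds a barrier of 22.5 kcal/mol in electronic energy above the separated molecules at ωB97M-V/def2-TZVP//B3LYP-D3(BJ)/def2-SVP in the gas phase.

The question of high above what has a second answer. The same saddle point carries a barrier of 23.6 kcal/mol in electronic energy above the complex of the two partners at ωB97M-V/def2-TZVP//B3LYP-D3(BJ)/def2-SVP in the gas phase. Counted from the complex of the two partners the barrier in electronic energy at B3LYP-D3(BJ)/def2-SVP in the gas phase is 4.7 kcal/mol higher than counted from the separated molecules. One caution: in a basis of this size each partner borrows the other's basis functions once the two are close, which lowers the complex and the transition state by a few kcal/mol against the separated molecules (basis-set superposition).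

Now keep the structures and change only the method. What happens to the number?

One set of structures, the saddle point and the minima on both sides as optimised at B3LYP-D3(BJ)/def2-SVP, gives a barrier in electronic energy above the separated molecules in the gas phase of 15.7 kcal/mol at B3LYP-D3(BJ)/def2-SVP, 18.1 kcal/mol at M06-2X/6-31G(d), 22.7 kcal/mol at M06-2X/def2-TZVP, 22.5 kcal/mol at ωB97X-D/6-311+G(d,p) and 22.5 kcal/mol at ωB97M-V/def2-TZVP. Taking the methods one at a time, in electronic energy in the gas phase, the change from B3LYP-D3(BJ)/def2-SVP to M06-2X/6-31G(d)//B3LYP-D3(BJ)/def2-SVP raises the barrier, counted from the separated molecules, by 2.4 kcal/mol. Next, in electronic energy in the gas phase, the change from B3LYP-D3(BJ)/def2-SVP to M06-2X/def2-TZVP//B3LYP-D3(BJ)/def2-SVP raises the barrier, counted from the separated molecules, by 7.0 kcal/mol. And in electronic energy in the gas phase, the change from B3LYP-D3(BJ)/def2-SVP to ωB97X-D/6-311+G(d,p)//B3LYP-D3(BJ)/def2-SVP raises the barrier, counted from the separated molecules, by 6.8 kcal/mol.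

Last comes the question every bench chemist puts to a gas-phase number: what does a solvent do to the count?

The barrier, counted from the separated molecules, moves by 0.8 kcal/mol on the way from the gas phase into a conductor-like polarizable continuum model of toluene, at B3LYP-D3(BJ)/def2-SVP, in electronic energy: the two values count as about the same. With the second model of that solvent, the barrier, counted from the separated molecules, rises by 1.3 kcal/mol on the way from the gas phase into the SMD (solvation model based on density) continuum model of toluene, at B3LYP-D3(BJ)/def2-SVP, in electronic energy. In the other solvent, the barrier, counted from the separated molecules, rises by 1.5 kcal/mol on the way from the gas phase into a conductor-like polarizable continuum model of acetonitrile, at B3LYP-D3(BJ)/def2-SVP, in electronic energy, and the barrier, counted from the separated molecules, rises by 1.7 kcal/mol on the way from the gas phase into the SMD (solvation model based on density) continuum model of acetonitrile, at B3LYP-D3(BJ)/def2-SVP, in electronic energy.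

Where does the step lead? The path shows a reaction energy that comes to -23.4 kcal/mol in electronic energy between the minima at the two ends of the path at B3LYP-D3(BJ)/def2-SVP in the gas phase. The step has a reaction energy that comes to -26.3 kcal/mol in electronic energy between the minima at the two ends of the path at ωB97M-V/def2-TZVP//B3LYP-D3(BJ)/def2-SVP in the gas phase.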